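Student: How close can someone get to the transition state of this cycloaddition from the drawn structures alone, and what does the calculation then say?

Begin with what the forecaster could see, and what not. It had the two molecules and the product as drawn, the list of bonds that change, and the method that was to be applied. It had no energy, no length and no bond order. The reaction is `N#C[C:8]([CH:7]=[CH2:6])=[CH2:4].C/[CH:2]=[CH:5]/C#N>>C[C@@H:2]1[CH2:6][CH:7]=[C:8](C#N)[CH2:4][C@H:5]1C#N`, and partner A is `[CH2:6]=[CH:7][C:8](=[CH2:4])C#N`, which bears C4, C6, C7 and C8, and partner B is `C/[CH:2]=[CH:5]/C#N`, which bears C2 and C5. Read the drawing slowly. In partner A, C4 and C6 are the two methylene ends of a chain of four carbons, and the inner carbon C8 bears a cyano group. In partner B, C5 bears a cyano group and C2 bears a methyl group. Two bonds form: C6-C2 forms and C4-C5 forms, so a ring closes. In the product that ring has six members, and the double bond left in it lies between C7 and C8. The path asked about is the exo one.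

Now the reasoning from those structures. The forecaster reasoned that both molecules are electron-poor, so that the pairing of a giving with a taking partner would be missing. It reasoned that the cyano group on C8 pulls density out of the very system that should supply it, and that the cyano group on C5 should do the same on the other side. A barrier above that of an unsubstituted diene with a cyano-bearing alkene was therefore expected. For the two new bonds, the forecaster argued that C2 would bind more readily, so that C6-C2 should be the shorter of the two. It thought that the cyano group on C5 would spread out the developing character at that end and let C4-C5 stay longer, and that the cyano group on C8 next to C4 would push the same way. The difference between the two lengths was expected to stay moderate, since both molecules were thought to be poor in electrons. As for the position of the saddle point, the forecaster judged the pairing to be mismatched and the reaction weakly exothermic, and it concluded that the transition state should be central.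

Then comes the calculation, geometry to begin with. In the ring of six reacting atoms, the optimised saddle point has C6-C2 measuring 2.20 Å at the transition state. On that bond, the forecast of 2.18 Å for C6-C2 was 0.02 Å too short, which counts as a hit. The other new bond shows up as C4-C5 measuring 2.33 Å. The forecast of 2.35 Å for C4-C5 was 0.02 Å too long, which counts as a hit. For scale, the finished ring has C6-C2 measuring 1.53 Å at the product end of the path and C4-C5 measuring 1.54 Å.

Lengths tell you where the atoms are; how much bonding there is between them needs another quantity. A word on definitions: the charges are IAO charges and the bond orders are of Wiberg's kind, in the IAO basis, at B3LYP-D3(BJ)/def2-SVP. The new bonds carry a bond order of 0.37 for C6-C2 at the transition state and a bond order of 0.32 for C4-C5. Within partner A the calculation finds a bond order of 1.51 for C6-C7, a bond order of 1.47 for C8-C4 and a bond order of 1.29 for C7-C8. Partner B has a bond order of 1.43 for C2-C5. Expressed as progress, the two forming bonds have made 35% of their change in bond order on average. On the place of the saddle point along the path, the blind forecast that the transition state would be central does not hold: the transition state is early.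

The energy remains. One convention covers it: unless something else is named, an energy here is a free energy (low modes after Grimme, 1 atm) at ωB97M-V/def2-TZVP on geometries from B3LYP-D3(BJ)/def2-SVP in the gas phase, and a barrier is counted from the separated molecules. It helps to see what the climb is made of, and the 18.9 kcal/mol of electronic energy to distort partner A, the 11.3 kcal/mol of electronic energy to distort partner B and the electronic interaction energy of -16.1 kcal/mol between them add up to the barrier of 14.1 kcal/mol in electronic energy above the separated molecules at B3LYP-D3(BJ)/def2-SVP in the gas phase. The reaction as a whole comes with a -27.0 kcal/mol reaction energy in free energy (low modes after Grimme, 1 atm) between the separate, relaxed molecules of the two sides at ωB97M-V/def2-TZVP//B3LYP-D3(BJ)/def2-SVP in the gas phase. At this level, the reaction runs further downhill than the weakly exothermic one that the forecaster expected. For the climb itself, the computed result is a 35.6 kcal/mol barrier in free energy (low modes after Grimme, 1 atm) above the separated molecules at ωB97M-V/def2-TZVP//B3LYP-D3(BJ)/def2-SVP in the gas phase. Set against that figure, the blind forecast of 30.0 kcal/mol for the barrier in free energy (low modes after Grimme, 1 atm) above the separated molecules at ωB97M-V/def2-TZVP//B3LYP-D3(BJ)/def2-SVP in the gas phase was 5.6 kcal/mol too low.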